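Two bonds have to be made in `Fc1ccc([N:8]=[N+:2]=[N-:7])cc1.C[C:6]#[C:3]c1ccoc1>>C[c:6]1[n:7][n:2][n:8](-c2ccc(F)cc2)[c:3]1-c1ccoc1`: N8-C3 and N7-C6. As drawn, nothing has to be broken outright. N8 is the azide nitrogen that carries the fluorinated benzene ring, N7 is the terminal nitrogen with the formal negative charge, and N2 stands between them with the formal positive charge. C3 is the alkyne carbon that carries the furan ring, and C6 is the alkyne carbon that carries the methyl group. In `[N-:7]=[N+:2]=[N:8]c1ccc(F)cc1`, N8-N2 and N2-N7 are drawn as double bonds, and in `C[C:6]#[C:3]c1ccoc1`, C3-C6 is drawn as a triple bond; in the product all three stand in the new ring, which holds N8, N2, N7, C6 and C3. As drawn, from left to right, this step is a 1,3-dipolar cycloaddition of an azide to an alkyne.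

At the saddle point between the two sides, the reacting atoms form a ring of five atoms. That saddle point and the minima on both sides were optimised at B3LYP-D3(BJ)/def2-SVP, and each further level discussed here is a single point on those geometries. What this case can show is therefore bounded: one saddle point, one set of structures, four levels, and no ranking of them. How high is the barrier at the level of the geometry? What does each of the other levels give for the same saddle point, and what for the reaction energy?

Energies are given in electronic energy at B3LYP-D3(BJ)/def2-SVP in the gas phase and a barrier is counted from the separated molecules, unless something else is named. For the saddle point, the calculation yields a 13.9 kcal/mol barrier above the separated molecules, in electronic energy at B3LYP-D3(BJ)/def2-SVP in the gas phase. The step as a whole comes to a -68.6 kcal/mol reaction energy between the separate, relaxed molecules of the two sides, in electronic energy at B3LYP-D3(BJ)/def2-SVP in the gas phase.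

What does the number become when the functional stays and only the basis set is different? This single point yields a 17.1 kcal/mol barrier above the separated molecules, in electronic energy at B3LYP-D3(BJ)/def2-TZVP//B3LYP-D3(BJ)/def2-SVP in the gas phase. With B3LYP-D3(BJ)/def2-SVP as the reference, B3LYP-D3(BJ)/def2-TZVP//B3LYP-D3(BJ)/def2-SVP gives a barrier, counted from the separated molecules, that is 3.2 kcal/mol higher, in electronic energy in the gas phase. For the whole step it yields a -61.6 kcal/mol reaction energy between the separate, relaxed molecules of the two sides, in electronic energy at B3LYP-D3(BJ)/def2-TZVP//B3LYP-D3(BJ)/def2-SVP in the gas phase.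

The next level returns to the basis set of the geometry's level and takes another functional. Here the saddle point comes out with a 14.3 kcal/mol barrier above the separated molecules, in electronic energy at PBE0-D3(BJ)/def2-SVP//B3LYP-D3(BJ)/def2-SVP in the gas phase. With B3LYP-D3(BJ)/def2-SVP as the reference, PBE0-D3(BJ)/def2-SVP//B3LYP-D3(BJ)/def2-SVP moves the barrier, counted from the separated molecules, by no more than 0.4 kcal/mol, in electronic energy in the gas phase: the two values count as about the same. The whole step comes to a -77.3 kcal/mol reaction energy between the separate, relaxed molecules of the two sides, in electronic energy at PBE0-D3(BJ)/def2-SVP//B3LYP-D3(BJ)/def2-SVP in the gas phase.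

The remaining level differs from the geometry's level in both functional and basis set. Its reaction energy is a -68.9 kcal/mol reaction energy between the separate, relaxed molecules of the two sides, in electronic energy at ωB97X-D/def2-TZVP//B3LYP-D3(BJ)/def2-SVP in the gas phase. For the saddle point, the same structures yield a 22.0 kcal/mol barrier above the separated molecules, in electronic energy at ωB97X-D/def2-TZVP//B3LYP-D3(BJ)/def2-SVP in the gas phase. With B3LYP-D3(BJ)/def2-SVP as the reference, ωB97X-D/def2-TZVP//B3LYP-D3(BJ)/def2-SVP gives a barrier, counted from the separated molecules, that is 8.1 kcal/mol higher, in electronic energy in the gas phase.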